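`[CH2:6]=[O+:3][O-:5].C1CC1[CH:2]=[CH2:1]`

The bonds to make are C6-C2 and O5-C1, and the drawing that carries them is `[CH2:6]=[O+:3][O-:5].C1CC1[CH:2]=[CH2:1]>>C1CC1[C@@H:2]1[CH2:6][O:3][O:5][CH2:1]1`. The step drawn here, read from left to right, is a 1,3-dipolar cycloaddition of a carbonyl oxide to an alkene. On the left, `[CH2:6]=[O+:3][O-:5]` is the carbonyl oxide: C6 is a methylene carbon, double-bonded to O3, which carries the formal positive charge, and the end oxygen O5 carries the formal negative charge. Its partner `C1CC1[CH:2]=[CH2:1]` is a terminal alkene: C1 is a methylene end, and C2 bears one hydrogen and a cyclopropyl group. On the right stands `C1CC1[C@@H:2]1[CH2:6][O:3][O:5][CH2:1]1`, a neutral molecule with no formal charges. No bond is gone as drawn. C6-O3 drops to a single bond. C2-C1 drops to a single bond. The five-membered ring of the product runs C2, C6, O3, O5, C1, with the cyclopropyl group on C2, which is drawn with a stereo mark but is not a stereocentre, as its two ring arms differ only in their labels. Reaction energies are differences between the separate, relaxed molecules of the two sides; all energies are electronic energies in the gas phase; one set of geometries, optimised at B3LYP-D3(BJ)/def2-SVP, serves both levels. At B3LYP-D3(BJ)/def2-SVP this step's reaction energy is -66.0 kcal/mol; at B3LYP-D3(BJ)/def2-TZVP it is -59.4 kcal/mol, a shift of +6.6 kcal/mol. Over 241 counted steps of this class, the shift has its median at +7.1 kcal/mol; +6.5 kcal/mol to +8.1 kcal/mol holds eight of ten; this step, one of those counted, lies inside that span. Given a further step of the class, the reaction energy at B3LYP-D3(BJ)/def2-TZVP is estimated as the one at B3LYP-D3(BJ)/def2-SVP plus 7.1 kcal/mol, with a margin of 1.0 kcal/mol (how far that span reaches from its median); the margin tells how well the one level can stand in for the other in this class, not how accurate either is. Worked on this step, -66.0 kcal/mol plus 7.1 kcal/mol makes -58.9 kcal/mol, where B3LYP-D3(BJ)/def2-TZVP gives -59.4 kcal/mol; the difference, 0.5 kcal/mol, is inside the margin. On the same geometries the more reliable ωB97M-V/def2-TZVP gives this step a reaction energy of -69.6 kcal/mol.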